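`C[C:6]1=[C:8](C)[C@H:7](c2ccoc2)[C:9]1=O`

Methyl groups sit on C6 and on C8 of the four-membered ring in `C[C:6]1=[C:8](C)[C@H:7](c2ccoc2)[C:9]1=O`, a furan ring and one hydrogen sit on C7, and a carbonyl oxygen sits on C9. The right side of the step is `C[C:6](/[C:8](C)=[CH:7]/c1ccoc1)=[C:9]=O`.

As drawn, from left to right, this step is an electrocyclic ring opening of a cyclobutenone to a vinylketene.

What is the molecule on the left? It is a ring of four carbons, running C6, C8, C7, C9 and back to C6. The ring holds a double bond between C6 and C8, and C9 is its ketone carbon. C7 is a stereocentre, and the furan ring is bonded to it through a ring carbon.

What is the molecule on the right? It is an open chain with no four-membered ring. C9 is doubly bonded to its oxygen and to C6, which makes the ketene end of the chain. C6 is singly bonded to C8, and C8 is doubly bonded to C7.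

Which bonds are gone, and which are new? C9-C7 breaks, the one bond lost as drawn, and the ring opens there. C9-C6 rises to a double bond. C8-C7 rises to a double bond. C6-C8 drops to a single bond.

What becomes of the stereocentre? C7 has none on the right. Across C8-C7, the furan ring stands trans to C6 as drawn.

For both reaction energies the reactant side's energy is taken off the product side's: a difference between the minima at the two ends of the path; the level is B3LYP-D3(BJ)/def2-SVP in the gas phase, for geometries and harmonic frequencies too; throughout this class one molecule becomes another.

This step's reaction energy is 3.1 kcal/mol in electronic energy and 2.8 kcal/mol with zero-point energy: a correction of -0.3 kcal/mol.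

The correction is a change in zero-point energy, the energy that every vibration keeps even at absolute zero: no molecule is gained or lost here, so the correction reflects stiffer or softer vibrations, not more or fewer of them.

Taking every class together, over 550 computed steps in which one molecule becomes another, none larger than 23 non-hydrogen atoms, the median of the corrections is +0.3 kcal/mol and four in five fall between -1.0 kcal/mol and +2.1 kcal/mol; for a step whose class is not counted, that gives: the electronic reaction energy as it stands, margin 1.8 kcal/mol.

In this class by itself 127 steps are counted: a median correction of -0.9 kcal/mol, with four in five from -1.3 kcal/mol to -0.5 kcal/mol; the step told here stands over that range.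

To estimate the reaction energy with zero-point energy of a further step of this class, take 0.9 kcal/mol off its electronic reaction energy and allow 0.4 kcal/mol (how far that range reaches from its median); what the margin covers is the correction's spread, not the error of a reaction energy.

On this step the coarser rule adds nothing: 3.1 kcal/mol against 2.8 kcal/mol computed, 0.3 kcal/mol apart, inside the coarser rule's margin of 1.8 kcal/mol.

Worked with the class's median, 3.1 kcal/mol less 0.9 kcal/mol comes to 2.2 kcal/mol, 0.6 kcal/mol from the computed 2.8 kcal/mol, outside the class's margin of 0.4 kcal/mol; here the coarser rule comes nearer.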